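Start with what sits at the reacting atoms of `[N-:3]=[N+:8]=[O:4].COC(=O)[C:6](CO)=[CH2:5]>>COC(=O)[C@@:6]1(CO)[O:4][N:8]=[N:3][CH2:5]1`: C6 carries a methyl ester group and a hydroxymethyl group and has no hydrogen on it, while C5 is a bare methylene end. The step drawn here, read from left to right, is a 1,3-dipolar cycloaddition of nitrous oxide to an alkene.

Nitrous oxide, `[N-:3]=[N+:8]=[O:4]`, is a chain of three atoms with no substituents: N3 at one end with the formal negative charge, N8 in the middle with the formal positive charge, O4 at the other end. Both links in the chain are drawn as double bonds. The alkene, `[CH2:5]=[C:6](CO)C(=O)OC`, has its double bond between C6 and C5. The ester group is attached to C6 through its carbonyl carbon and the hydroxymethyl group through its methylene carbon, so the hydroxyl oxygen stands one carbon away from C6.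

Both molecules have two different ends. The pairing drawn here puts O4 on the substituted carbon and N3 on the methylene end. Two bonds form: O4-C6 and N3-C5. C6-C5 drops to a single bond, and O4-N8 drops to a single bond. N3-N8 is drawn as a double bond on both sides of the arrow. No atom is lost, and the ester and hydroxyl groups stay as drawn.

New in `COC(=O)[C@:6]1(CO)[CH2:5][N:3]=[N:8][O:4]1` is a five-membered ring of O4, N8, N3, C5 and C6, neutral as drawn, with C6 now a stereocentre bearing O4, C5, the ester group and the hydroxymethyl group.

On geometries from B3LYP-D3(BJ)/def2-SVP throughout: electronic energies in the gas phase, with barriers from the separated molecules. 30.9 kcal/mol at M06-2X/def2-TZVP, 27.9 kcal/mol at ωB97M-V/def2-TZVP: this step's barrier moves by -3.0 kcal/mol between the two. That move has a median of -3.1 kcal/mol in its class (75 steps computed alike) and runs from -3.5 kcal/mol to -2.7 kcal/mol in eight of ten: this step lies inside that span. Add the class's median to a barrier at M06-2X/def2-TZVP: in eight of ten or more of these steps the sum lay within 0.4 kcal/mol of the barrier at ωB97M-V/def2-TZVP; on a next step of the class allow for as much. This step's own sum, 27.8 kcal/mol, misses its barrier at ωB97M-V/def2-TZVP by 0.1 kcal/mol: within the allowance.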